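`F[C:6]([CH:8]=[CH2:7])=[CH2:2].CSC1=CC(=O)[CH:1]=[CH:9]C1=O`

Fluorine stands on C6 of the diene `[CH2:7]=[CH:8][C:6](=[CH2:2])F`, directly beside the methylene end C2. The other methylene end, C7, is bonded to C8, which bears one hydrogen. In the dienophile `CSC1=CC(=O)[CH:1]=[CH:9]C1=O`, C1 and C9 each bear one hydrogen, and each is bonded to a carbonyl carbon.

What happens to these atoms? The methylthio member is drawn as `F[C:6]([CH:8]=[CH2:7])=[CH2:2].CSC1=CC(=O)[CH:1]=[CH:9]C1=O>>CSC1=CC(=O)[C@H:1]2[CH2:7][CH:8]=[C:6](F)[CH2:2][C@H:9]2C1=O`, and all four members share this change. C7-C1 and C2-C9 form. C1-C9 drops to a single bond, as do C7-C8 and C6-C2. C8-C6 rises to a double bond. At the transition state the reacting atoms form a ring of six atoms.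

What differs between the members? Only the group on the quinone's other carbon-carbon double bond. It stands on the ring carbon beside the carbonyl carbon that holds C9, and neither C1 nor C9 carries it. The chloro, fluoro and bromo members place one halogen atom there. The methylthio member places a sulfur atom there, and that sulfur bears a methyl group.

What might this distant group do to the barrier? The forecaster reasoned that its influence would pass across the two carbonyl groups. It argued that a more electron-poor quinone ring would give a lower barrier. The forecaster judged that lone-pair donation from fluorine would cancel part of its inductive pull. Chlorine and bromine should donate less, and the forecaster thought that polarizable bromine would stand just below chlorine. Sulfur would donate into the ring as a genuine pi donor, and the forecaster concluded that the methylthio member would have the highest barrier.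

How high are the barriers, then? The level is ωB97M-V/def2-TZVP//B3LYP-D3(BJ)/def2-SVP in the gas phase, the energies are given in electronic energy and a barrier is counted from the separated molecules, unless something else is named. Each member's transition state is the exo one; the endo paths are not compared here. The blind forecast that the barriers would rise in the order the bromo member, the chloro member, the fluoro member and the methylthio member stays open: the calculation does not settle it: in rising order of the barrier in electronic energy above the separated molecules at ωB97M-V/def2-TZVP//B3LYP-D3(BJ)/def2-SVP in the gas phase: the bromo member, 17.1 kcal/mol, and the chloro member, 17.2 kcal/mol, and the methylthio member, 17.2 kcal/mol, and the fluoro member, 17.3 kcal/mol, about the same. The spread comes to a range of 0.2 kcal/mol between the lowest and the highest value of the barrier in electronic energy above the separated molecules at ωB97M-V/def2-TZVP//B3LYP-D3(BJ)/def2-SVP in the gas phase in the series. The geometry calculation itself yields a range of 0.3 kcal/mol between the lowest and the highest value of the barrier in electronic energy above the separated molecules at B3LYP-D3(BJ)/def2-SVP in the gas phase in the series.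

Does the reaction energy separate the members? In rising order of the reaction energy in electronic energy between the separate, relaxed molecules of the two sides at ωB97M-V/def2-TZVP//B3LYP-D3(BJ)/def2-SVP in the gas phase: the methylthio member, -45.0 kcal/mol, and the bromo member, -44.9 kcal/mol, and the chloro member, -44.9 kcal/mol, and the fluoro member, -44.9 kcal/mol, about the same.

That leaves the saddle point itself. The bond orders are of Wiberg's kind, in the IAO basis, at B3LYP-D3(BJ)/def2-SVP.

How far have the forming bonds come there? The transition state is early in all four members. C7-C1 has made 36% of its change in bond order at the transition state of the methylthio member, and C2-C9 has made 34% of its change in bond order. C7-C1 and C2-C9 are about equally far along at the transition state of the methylthio member. Among the halogens, C7-C1 has made 34% of its change in bond order at the transition state of the bromo member, and C2-C9 has made 36% of its change in bond order. C2-C9 and C7-C1 are about equally far along at the transition state of the bromo member. At the transition state of the chloro member, C2-C9 and C7-C1 are about equally far along, and at the transition state of the fluoro member, C7-C1 and C2-C9 are about equally far along.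

How evenly do the two bonds share the change? The calculation assigns a synchronicity of 0.98 at the transition state of the methylthio member and a synchronicity of 0.99 at the transition state of the chloro member. Beside these stand a synchronicity of 0.99 at the transition state of the fluoro member and a synchronicity of 0.98 at the transition state of the bromo member.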